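In the reactant `C/[CH:9]=[N:1]\[C:2](C)(N)[CH:5]=O`, C2 bears a methyl group, an amino group, the formyl group whose carbon is C5, and N1. N1 is joined by a double bond to C9, and C9 bears a methyl group and one hydrogen. The formyl carbon C5 therefore lies two bonds from N1 and three bonds from C9. In the product `C[CH:9](/[N:1]=[C:2](\C)N)[CH:5]=O`, the same formyl group stands on C9, which keeps its methyl group and its hydrogen. C2 keeps its methyl group and its amino group, and N1 now has its double bond to C2. The two drawings hold the same atoms, so they are isomers, and the formyl group has moved from C2 to C9 across N1. The oxygen of the formyl group stays on C5 in both.

Read from the two drawings, C5-C9 forms and C2-C5 breaks. In the same step C2-N1 rises to a double bond and C9-N1 drops to a single bond. C5 is the atom shared by the forming bond and the breaking bond. Neither drawing contains a ring. The saddle point between them does: the reacting atoms form a ring of four atoms there, C2, N1, C9 and C5.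

The path can now be followed from the reactant end. Energies are given in electronic energy at B3LYP-D3(BJ)/def2-SVP in the gas phase, unless something else is named, and a barrier is counted from the minimum at the reactant end of the path, and bond orders are Wiberg bond orders in the IAO basis. C5-C9 and C2-C5 are the two bonds to look at along it. For this pair, at 3% of the stretch of the path in which the bonds change the electronic energy at B3LYP-D3(BJ)/def2-SVP in the gas phase is 17.5 kcal/mol above the minimum at the reactant end of the path, with C5-C9 at 2.59 Å (bond order 0.06), C2-C5 at 1.62 Å (0.85).

Attention then moves to the ring of C2, N1, C9 and C5. Where does the transition state lie? The transition state lies at 55% of the stretch of the path in which the bonds change. How high is the barrier up to it? The calculation gives a barrier in electronic energy above the minimum at the reactant end of the path at B3LYP-D3(BJ)/def2-SVP in the gas phase that comes to 58.9 kcal/mol, and beside it stands a barrier in electronic energy above the minimum at the reactant end of the path at ωB97M-V/def2-TZVP//B3LYP-D3(BJ)/def2-SVP in the gas phase that comes to 65.1 kcal/mol. What distances and bond orders do the two bonds around C5 have at that saddle point? At 55% of the stretch of the path in which the bonds change the electronic energy at B3LYP-D3(BJ)/def2-SVP in the gas phase is 58.9 kcal/mol above the minimum at the reactant end of the path, with C5-C9 at 2.12 Å (bond order 0.39), C2-C5 at 2.10 Å (0.33). How does the transition state stand between the two ends of the path? Judged by how far the bond changes have come, the transition state is central. The path runs in one stage.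

Toward the other end of the stretch, the atoms to look at are again C5, C9 and C2. At 99% of the stretch of the path in which the bonds change the electronic energy at B3LYP-D3(BJ)/def2-SVP in the gas phase is 6.6 kcal/mol above the minimum at the reactant end of the path, with C5-C9 at 1.60 Å (bond order 0.91), C2-C5 at 2.47 Å (0.05). The point at 99% of that stretch is not the path's end: its energy stands 20.2 kcal/mol above the minimum at the product end of the path. The step carries a -13.6 kcal/mol reaction energy in electronic energy between the minima at the two ends of the path at B3LYP-D3(BJ)/def2-SVP in the gas phase.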